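Note to self, bonds to make in `C[C:5](C)=[S+:7][O-:1].c1coc([C:8]2=[CH:2]CCC2)n1>>C[C:5]1(C)[S:7][O:1][C@H:2]2CCC[C@@:8]12c1ncco1`: C5-C8 and O1-C2. As drawn, from left to right, this step is a 1,3-dipolar cycloaddition of a sulfine (a thiocarbonyl oxide) to an alkene.

One partner is `C[C:5](C)=[S+:7][O-:1]`: C5 carries two methyl groups and is double-bonded to S7, and S7 holds O1 by a single bond, with the formal plus on S7 and the formal minus on O1. The other partner is `c1coc([C:8]2=[CH:2]CCC2)n1`, a ring of five carbons with its double bond between C8 and C2. C2 carries one hydrogen and a ring methylene. C8 carries a ring methylene and an oxazole ring, attached through the carbon that lies between the oxazole's oxygen and nitrogen.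

The pairing as drawn joins C5 to C8, the alkene end with the oxazole, and O1 to C2, the end with the hydrogen. C5-S7 drops to a single bond. C8-C2 drops to a single bond. The product is `C[C:5]1(C)[S:7][O:1][C@H:2]2CCC[C@@:8]12c1ncco1`, where C5, S7, O1, C2 and C8 make up a new ring fused to the carbocycle along C8-C2. The formal charges on S7 and O1 are gone. C8 has four carbon neighbours: C5, C2, a ring methylene and the oxazole carbon. C5 has the two methyl carbons, C8 and S7. C2 has O1, C8, a ring methylene and its hydrogen. The drawing fixes the configuration at C2 and at C8.

No structure was relaxed in a solvent model: each such model acts on the gas-phase geometries as they are; each barrier stands above the separated molecules; barriers are told in electronic energy, at B3LYP-D3(BJ)/def2-SVP. This step's barrier is 9.4 kcal/mol in the gas phase and 11.2 kcal/mol in a conductor-like polarizable continuum model of toluene: the change of medium shifts the barrier by +1.8 kcal/mol. Looking at all 492 counted steps of this class, the median shift of the barrier is +1.3 kcal/mol; eight of ten lie between +0.7 kcal/mol and +1.9 kcal/mol; this step is not one of the counted; it lies within that span. If a further step of this class is in question, the barrier in the gas phase plus 1.3 kcal/mol serves as the estimate of the one in the conductor-like model of toluene, the margin being 0.6 kcal/mol, the span's greatest distance from the median; such a margin leaves the continuum model's own error aside. Carried out on this step, the rule gives 9.4 kcal/mol plus 1.3 kcal/mol, that is 10.7 kcal/mol, while the conductor-like model of toluene gives 11.2 kcal/mol; the two lie 0.5 kcal/mol apart, inside the margin; had nothing been added, 1.8 kcal/mol would lie between the two. A basis as small as def2-SVP describes oxidised sulfur poorly. With the geometries unchanged, a better level, ωB97M-V/def2-TZVP, gives this step a gas-phase barrier of 21.6 kcal/mol.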